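How far along its path does the saddle point of the step `COC(=O)[C:3]1=[CH:8][CH2:4]N(C(C)=O)[CH2:6]1>>COC(=O)[c:3]1[cH:8][cH:4]n(C(C)=O)[cH:6]1.[H][H]` lie, and where does that place the step among those of its class?

Two bonds have to break and one has to form: H4-C4 breaks, C6-H6 breaks, and H4-H6 forms. The reactant, `COC(=O)[C:3]1=[CH:8][CH2:4]N(C(C)=O)[CH2:6]1`, is a five-membered ring of four carbons and one nitrogen, with one double bond in the ring, C8-C3. The products are `COC(=O)[c:3]1[cH:8][cH:4]n(C(C)=O)[cH:6]1`, a pyrrole ring with the acetyl group on its nitrogen and the methyl ester group on C3, and dihydrogen, `[H][H]`. The step drawn here, read from left to right, is a loss of dihydrogen from a five-membered ring (a 1,4-elimination across the ring).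

The two hydrogens that leave start on different carbons. H4 sits on C4 and H6 sits on C6, and both of these carbons are methylene groups of the reactant. Each keeps its second hydrogen, and each is a ring carbon with one hydrogen in the product. C4 and C6 are both bonded to the ring nitrogen. On one way round the ring the nitrogen alone stands between them; on the other way lie C8 and C3. The nitrogen bears the acetyl group, so each of the two carbons has an acetyl-bearing nitrogen as a neighbour.

The two carbons differ in their other neighbour. C6 is bonded to C3, which carries the methyl ester group and no hydrogen. C4 is bonded to C8, which carries one hydrogen and no other group. The ester group and the acetyl group stand on the same atoms on both sides of the arrow. H4 and H6 end up as one molecule, joined by the new bond H4-H6.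

The bonding inside the ring is redrawn as well. Drawn with alternating bonds, the product ring has C4-C8 and C3-C6 as its double bonds, and C8-C3 as a single bond. C8-C3 therefore drops to a single bond, and C4-C8 and C3-C6 each rise to a double bond. The ring stays five-membered on both sides, with the same five atoms.

Energies are electronic, at B3LYP-D3(BJ)/def2-SVP in the gas phase, counted from the minimum at the reactant end of the path; how far a bond has come means the share made of its change in Wiberg bond order between the path's two ends. The step has a barrier of 57.4 kcal/mol and a reaction energy of +13.3 kcal/mol. The saddle point has H4-H6 at 1.09 Å (bond order 0.40), H4-C4 at 1.52 Å (bond order 0.46) and C6-H6 at 1.49 Å (bond order 0.48). On the mean the three forming and breaking bonds have come 46% of their way at the saddle point; the 189 steps of its class computed alike show a median of 47%, eight of ten between 45% and 55%: this step lies at the lower edge of that span, within a point of its end. These steps split at their median reaction energy, +10.5 kcal/mol: the less uphill half has its saddle points at a median of 45%, the other half at 48%: in this class the bonds have come less far at the saddle points of the less uphill steps; this step is of the more uphill half. From class to class: of the 167 classes computed alike, the third whose median reaction energies are the most downhill (-107.9 kcal/mol to -35.0 kcal/mol) has its classes' saddle points at a median of 26%, the middle third 39%, the third at the uphill end (-7.8 kcal/mol to +38.4 kcal/mol) 51%; this step's class, at +10.5 kcal/mol, is of the last third; for related steps textbooks know this direction, the more downhill the earlier the saddle point, as the Hammond postulate. Eight of ten or more of the steps of this step's class keep within 8 points of its median; allow for as much on a next step of the class; less far the less uphill that next step is.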